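Start at the reactant end of the path, before any bond has started to change: two separate molecules, an aryl azide and propene, with no bond between them. As drawn, the step runs `FC(F)(F)c1ccc([N:1]=[N+:2]=[N-:5])cc1.C[CH:3]=[CH2:9]>>C[C@@H:3]1[N:1](c2ccc(C(F)(F)F)cc2)[N:2]=[N:5][CH2:9]1`.

As drawn, from left to right, this step is a 1,3-dipolar cycloaddition of an azide to an alkene.

Note to self: get the azide straight. It is a chain of three nitrogens. N1 carries the aromatic ring, N2 stands in the middle with a formal plus charge, and N5 is the free end with a formal minus charge. Both links in the chain are drawn as double bonds. The aromatic ring is a benzene ring with two groups on it: N1 on one carbon and a trifluoromethyl group on the carbon para to it. So the trifluoromethyl group stands on no reacting atom, but the aromatic ring stands directly on N1. N2 and N5 bear no substituent at all.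

Now propene. C3 and C9 are joined by the double bond. C3 carries the methyl group and one hydrogen. C9 is the methylene end, with two hydrogens. The two ends of the alkene are different, and so are the two ends of the azide, which means the drawing has to be read with care: the nitrogen bearing the aromatic ring goes to the carbon bearing the methyl group, and the bare terminal nitrogen goes to the methylene end.

Two bonds form: N1-C3 and N5-C9. N1-N2 drops to a single bond, and C3-C9 drops to a single bond. No pair of atoms bonded in the reactants ends up apart, and no atom leaves. The product still has a double bond drawn between N2 and N5, and both formal charges are gone from the drawing.

The product is a single molecule with a five-membered ring, running N1, N2, N5, C9, C3 and back to N1. N1 now has three neighbours: the aromatic ring, N2 and C3. C3 has four different substituents, the methyl group, a hydrogen, N1 and C9, and it is drawn with one definite configuration. At the saddle point, the reacting atoms form a ring of five atoms.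

At B3LYP-D3(BJ)/def2-SVP in the gas phase: electronic energies, counted from the complex of the two partners; a bond's progress is the share made of its change in Wiberg bond order between the path's two ends. This step's barrier is 18.2 kcal/mol and its reaction energy -23.3 kcal/mol. The saddle point in numbers: N1-C3 2.22 Å (bond order 0.28) and N5-C9 2.09 Å (bond order 0.39). There the two forming bonds have come 34% of their way on the mean; in its class, 434 steps computed alike, the median is 35% and eight of ten lie between 26% and 39%: this step lies inside that span. Of these steps the half with a reaction energy of -21.0 kcal/mol or under has its saddle points at a median of 34%, the other half at 37%: in this class the bonds have come less far at the saddle points of the more downhill steps; this step is of the more downhill half. Three classes computed alike, in the order of their median reaction energies, each with that median and with the median of how far the bonds have come at its saddle points: a Diels-Alder reaction with an alkyne as the dienophile, 78 steps: -54.9 kcal/mol, 29%; this step's class, 434 steps: -21.0 kcal/mol, 35%; an electrocyclic ring opening of a cyclobutenone to a vinylketene, 632 steps: -1.5 kcal/mol, 59%. Eight of ten or more of the steps of this step's class keep within 9 points of its median; allow for as much on a next step of the class; less far the more downhill that next step is.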